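I start with what is drawn. The reactant is `[H]/N=[c:3]1\[o:6][cH:8][n:4][n:7]1C`. It is a ring of five atoms: C3, O6, C8, N4, N7. C3 carries an imino group outside the ring. N7 carries a methyl group. C8 carries one hydrogen and sits between O6 and N4. C3 sits between O6 and N7.

Now the products: `C[N:7]=[N+:4]=[CH-:8]` and `N=[C:3]=[O:6]`. Two fragments come from one ring, so two ring bonds must go. N7-C3 breaks. C8-O6 breaks. No new bond forms. C3 and O6 leave with the imino nitrogen. C8, N4 and N7 leave as a chain, with the methyl group still on N7.

What would one say from the structures alone? The forecaster reasoned that the lone pair on N7 is conjugated with the imine on C3, and it reasoned that this should stiffen N7-C3. The forecaster judged C8-O6 to be the weaker link. It expected the carbon-oxygen bond to go before the carbon-nitrogen bond. The forecaster pictured both breaking in a single event, and it expected no intermediate. The forecaster argued that losing a delocalised ring should make the step cost energy, and it reasoned that the transition state should therefore come late. On the barrier, the forecaster thought that the stable cumulene fragment would temper the cost.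

I now walk the path. Two conventions before anything else. On energies, what follows is electronic energy at B3LYP-D3(BJ)/def2-SVP in the gas phase wherever nothing else is named, with each barrier counted from the minimum at the reactant end of the path. On bonds, by bond order is meant the Wiberg bond order in the IAO basis.

I stop in the middle of the stretch and look at the two ring bonds side by side. 50% into the stretch of the path in which the bonds change, the electronic energy at B3LYP-D3(BJ)/def2-SVP in the gas phase stands at 60.5 kcal/mol above the minimum at the reactant end of the path; N7-C3 is 1.62 Å long (bond order 0.68), C8-O6 is 2.47 Å long (0.18).

Where is the top? The transition state lies at 57% of the stretch of the path in which the bonds change. The climb to it comes out as a barrier of 61.0 kcal/mol in electronic energy above the minimum at the reactant end of the path at B3LYP-D3(BJ)/def2-SVP in the gas phase. A single-point energy on the same geometry yields a barrier of 66.8 kcal/mol in electronic energy above the minimum at the reactant end of the path at ωB97M-V/def2-TZVP//B3LYP-D3(BJ)/def2-SVP in the gas phase.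

Which bond is further along there? I commit to this: at the transition state, N7-C3 is less advanced than C8-O6.

Next I go to the product end of the stretch. I want to see what is left between C3 and N7, and how much energy has come back. 99% into the stretch of the path in which the bonds change, the electronic energy at B3LYP-D3(BJ)/def2-SVP in the gas phase stands at 53.6 kcal/mol above the minimum at the reactant end of the path; N7-C3 is 2.25 Å long (bond order 0.12), C8-O6 is 3.10 Å long (0.01).

Now I settle the questions one by one. On the sequence of the two breaks: the blind forecast that C8-O6 would change before N7-C3 along the path holds: along the path C8-O6 changes before N7-C3. The forecast that the path would run in one stage holds: the path runs in one stage. As for where the saddle point sits, the forecast that the transition state would be late holds: judged by how far the bond changes have come, the transition state is late. That leaves the height, and here the blind forecast of 38.0 kcal/mol for the barrier in electronic energy above the minimum at the reactant end of the path at B3LYP-D3(BJ)/def2-SVP in the gas phase came out 23.0 kcal/mol too low.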